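As drawn, `FC(F)(F)[C:8]1=[CH:9][C@H:1](c2ncco2)[O:7]1>>FC(F)(F)[C:8](/[CH:9]=[CH:1]/c1ncco1)=[O:7]` carries a trifluoromethyl group on C8 and an oxazole ring on C1, the oxazole joined through the carbon that stands between its oxygen and its nitrogen. The reactant is a neutral four-membered ring of one oxygen and three carbons, closed by O7, C8, C9 and C1. C8 and C9 share the double bond of this ring, and C9 bears a single hydrogen. C1 is the saturated ring carbon and the one stereogenic centre of the molecule, bearing a hydrogen along with the oxazole ring. O7 is joined to both C8 and C1. The O7-C1 bond breaks and the ring opens. In the same step, O7-C8 rises to a double bond, C8-C9 drops to a single bond and C9-C1 rises to a double bond. The product is an open-chain ketone whose alkene has the (E) form, with C8 and the oxazole ring trans across it, and C1, no longer stereogenic, is an alkene carbon.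

We have computed 54 reactions of this reaction's class ourselves and counted them into a card (a summary in numbers, counted over reactions of one class); as drawn, each of them is a four-electron ring opening of a 2H-oxete; without exception they start from a 2H-oxete with a group at position 2, the saturated carbon, a 3-methyl or 4-methyl-2H-oxete with a group at position 2, a 2-methyl-2H-oxete with a group at position 3 or 4, or a 2H-oxete with a trifluoromethyl group at position 4 and a group at position 2; of each the card counts the path that forms the new stereogenic double bond in the (E) form. Electronic energies throughout, at ωB97M-V/def2-TZVP//B3LYP-D3(BJ)/def2-SVP in the gas phase; barriers are measured from the minimum at the reactant end of the path. On the card the middle eight tenths of the barriers run from 15.2 kcal/mol to 27.5 kcal/mol, around a median of 21.2 kcal/mol. Tried on its own members, each left out in turn, the median of the others misses the calculated barrier by 3.9 kcal/mol on the mean; 31% of these estimates lie within two kcal/mol. The other members' median gives this reaction 21.1 kcal/mol. 21.4 kcal/mol is the barrier from this reaction's own calculation. Against the card's middle eight tenths this barrier lies inside the span. The estimate is 0.3 kcal/mol too low; this miss is smaller than the card's mean error, 3.9 kcal/mol. At the saddle point, O7-C1 spans 1.96 Å to 2.01 Å over the card's middle eight tenths, is estimated at 1.98 Å and calculated at 1.97 Å.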